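Start at the reactant end of the path, before any bond has started to change. The whole step as drawn, with its labels: `C=C[CH2:7][CH2:9][O:5][C:1](SC)=[S:8]>>C=C[CH:7]=[CH2:9].CS[C:1](=[O:5])[SH:8]`. As drawn, from left to right, this step is a Chugaev elimination.

Notes to self on the reactant, `C=C[CH2:7][CH2:9][O:5][C:1](=[S:8])SC`. It is one open chain, with no ring drawn anywhere in it. Reading along it: a vinyl group, then C7, C9, O5, C1 and finally S8. C7 is a methylene carbon that carries the vinyl group, H7 and another hydrogen, and it is bonded to C9. C9 is a methylene carbon as well, with two hydrogens of its own, and it links C7 to O5. O5 is the oxygen between C9 and C1. C1 is the thiocarbonyl carbon: it bears O5, a methylthio group and, through a double bond, S8. S8 is terminal, with C1 as its one neighbour. Counting along the chain, S8 is four bonds away from C7, the carbon that holds H7.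

Now the other end of the path, where there are two molecules. One is `C=C[CH:7]=[CH2:9]`, the diene, built from the vinyl group, C7 and C9. The other is `CS[C:1](=[O:5])[SH:8]`, which holds C1, O5, S8, H7 and the methylthio group.

Getting from one end to the other takes these changes. One bond forms: H7-S8 is the new bond. Two bonds break: H7-C7 and C9-O5. Three more bonds change their order as drawn. C7-C9 rises to a double bond. O5-C1 rises to a double bond. C1-S8 drops to a single bond.

What stays put on the reacting atoms is worth writing down too. C7 keeps the vinyl group and its other hydrogen, and the double bond of the vinyl group is drawn double at both ends of the path. C9 keeps its two hydrogens and becomes a methylene end of the diene. C1 keeps the methylthio group, which is attached in the same way in the reactant and in the product. S8 picks up H7 and stays bonded to C1. At the saddle point the reacting atoms H7, S8, C1, O5, C9 and C7 form a ring of six atoms.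

How far a bond has come means the share that it has made of its change in Wiberg bond order between the path's two ends; energies are electronic, at B3LYP-D3(BJ)/def2-SVP, in the gas phase, counted from the minimum at the reactant end of the path. 37.9 kcal/mol is the barrier, +3.1 kcal/mol the reaction energy. The saddle point in numbers: H7-S8 1.78 Å (bond order 0.35), H7-C7 1.26 Å (bond order 0.54) and C9-O5 1.97 Å (bond order 0.39). At the saddle point the three forming and breaking bonds have come 45% of their way on the mean; its class, 42 steps computed alike, has a median of 45%, with eight of ten from 40% to 50%: this step lies inside that span. Halved at the median of their reaction energies, +2.6 kcal/mol, these steps show a median of 41% at the saddle points of the half with the lower reaction energies and of 48% in the other half: in this class the bonds have come less far at the saddle points of the steps with the lower reaction energies; this step is of the half with the higher reaction energies. Taken class by class, 87 classes computed alike: the classes' saddle points lie at a median of 27% in the third with the most downhill median reaction energies (-107.9 kcal/mol to -31.5 kcal/mol), 39% in the middle third, 51% in the third at the uphill end (-9.5 kcal/mol to +39.7 kcal/mol); this step's class, at +2.6 kcal/mol, belongs to the last third; for related steps textbooks know this direction, the more downhill the earlier the saddle point, as the Hammond postulate.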